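`COC(OC)/[C:6](=[CH:1]/[CH:4]=[N:7]/C)[O:8][C:2](C)=O`

N7-C2 to make and O8-C2 to break, in this reaction: `COC(OC)/[C:6](=[CH:1]/[CH:4]=[N:7]/C)[O:8][C:2](C)=O>>COC(OC)[C:6](/[CH:1]=[CH:4]\[N:7](C)[C:2](C)=O)=[O:8]`. The step drawn here, read from left to right, is a 1,5-shift of an acyl group from oxygen to nitrogen.

The reactant is a neutral open chain with no ring. Its backbone runs N7, C4, C1, C6, O8, five atoms in a row, with the acetyl group on O8 at the other end from N7. N7 carries a methyl group and is double-bonded to C4, so this end is an imine; C4 and C1 each carry one hydrogen. C1 is double-bonded to C6, and C6 carries O8 and a dimethoxymethyl group, so the other end is an enol acetate. C2 is the acetyl carbon: it bears a methyl group and a carbonyl oxygen, and O8 is its ester oxygen. As drawn, O8 stands cis to C4 across the C1-C6 double bond, with the dimethoxymethyl group trans to C4. Across the N7-C4 double bond, the methyl group on N7 stands trans to C1.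

The acetyl group stays whole: C2 keeps its methyl group and its carbonyl oxygen and changes partner from O8 to N7. No hydrogen moves. Every backbone bond changes its order: N7-C4 drops to a single bond, C4-C1 rises to a double bond, C1-C6 drops to a single bond and C6-O8 rises to a double bond.

New in the product is an amide at N7, which now bears methyl, acetyl and C4. C6 is now a ketone carbon, with O8 as its carbonyl oxygen, and C6 and N7 stand cis across the new C4-C1 double bond.

Counted from the reactant at its lowest located minimum: electronic energies, gas phase, geometries from B3LYP-D3(BJ)/def2-SVP throughout. This step's barrier is 8.2 kcal/mol at B3LYP-D3(BJ)/def2-SVP and 9.2 kcal/mol at B3LYP-D3(BJ)/def2-TZVP: it moves by +1.0 kcal/mol. Of its class 96 steps are computed alike: for them that move has a median of +1.9 kcal/mol, and eight of ten lie between +0.8 kcal/mol and +2.5 kcal/mol: this step lies inside that span. For a next step of this class computed alike: add the class's median to the barrier at B3LYP-D3(BJ)/def2-SVP and allow for 1.1 kcal/mol: in eight of ten or more of these steps the sum lay that near the barrier at B3LYP-D3(BJ)/def2-TZVP. For this step too the sum came within the allowance: 10.1 kcal/mol, 0.9 kcal/mol from its barrier at B3LYP-D3(BJ)/def2-TZVP; without the median added the miss is 1.0 kcal/mol; this step is itself among the 96 steps counted.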